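`C[C:3](C)=[CH:7][NH:4][C:2](=O)O`

C2-C3 has to be made and N4-C2 has to be broken in `C[C:3](C)=[CH:7][NH:4][C:2](=O)O>>[H]/[N:4]=[CH:7]/[C:3](C)(C)[C:2](=O)O`. By its class are meant the steps of two public data sets, computed anew, that share its pattern of bonds formed, broken and changed in order between the same elements.

The starting material is a carbamic acid with an alkenyl group on its nitrogen. N4 carries three things: one hydrogen, the carbonyl carbon C2 and the alkene carbon C7. C2 carries a carbonyl oxygen and a hydroxyl group, and both oxygens stay on it from start to finish. C7 holds one hydrogen and is double-bonded to C3. C3, the other end of that alkene, bears two methyl groups and no hydrogen. Neither drawn molecule holds a ring, and no atom is gained or lost: the product is an isomer of the starting material.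

The carboxyl unit built on C2 leaves N4 and takes up a place on C3, the atom on the other side of C7. With that change C3-C7 drops to a single bond and N4-C7 rises to a double bond. The methyl groups, the hydrogen on C7 and the hydrogen on N4 stay on the atoms that hold them. At the saddle point the reacting atoms C2, C3, C7 and N4 form a ring of four atoms. The product is an imine that carries a carboxylic acid: C3 is now a quaternary carbon holding two methyl groups, C7 and C2, and N4 bears its hydrogen and a double bond to C7.

Electronic energies in the gas phase, barriers from the minimum at the reactant end of the path; both levels on geometries from B3LYP-D3(BJ)/def2-SVP. -0.7 kcal/mol: by so much this step's barrier moves from B3LYP/def2-SVP, 69.5 kcal/mol, to B3LYP-D3(BJ)/def2-SVP, 68.8 kcal/mol. The class's own record, 196 steps computed alike: a median move of -0.1 kcal/mol, eight of ten from -1.3 kcal/mol to +0.7 kcal/mol: this step lies inside that span. A small median move, -0.1 kcal/mol: what counts on a next step of this class computed alike is the allowance, 1.2 kcal/mol around the barrier at B3LYP/def2-SVP with the median added: it held in eight of ten or more of these steps. On this step itself 69.5 kcal/mol with the median added gives 69.4 kcal/mol, 0.6 kcal/mol from the 68.8 kcal/mol at B3LYP-D3(BJ)/def2-SVP: within that allowance; with nothing added the two barriers lie 0.7 kcal/mol apart; this step is one of the 196 steps counted.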